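`C/[CH:5]=[CH:1]/[CH:4]=[CH:2]\[C:8](c1cccnc1)=[C:7]=O`

What does each side of this step contain, and which bonds differ between the two? C8 carries a pyridine ring, joined through the carbon meta to its nitrogen, and C5, at the far end of the chain, carries a methyl group and one hydrogen: `C/[CH:5]=[CH:1]/[CH:4]=[CH:2]\[C:8](c1cccnc1)=[C:7]=O>>C[C@@H:5]1[CH:1]=[CH:4][CH:2]=[C:8](c2cccnc2)[C:7]1=O`. The step drawn here, read from left to right, is a six-electron ring closure of a dienylketene to a cyclohexa-2,4-dienone. On the left stands an open chain. C7 is the ketene carbon, doubly bonded to oxygen and to C8, and C8 is singly bonded to C2. The chain continues through the double bond C2-C4, the single bond C4-C1 and the double bond C1-C5. The C2-C4 double bond is drawn with C8 and C1 on the same side, the C1-C5 double bond with C4 and the methyl group on opposite sides. On the right stands a ring of C5, C1, C4, C2, C8 and C7, with C7 as a ketone carbon. The one new bond is C7-C5, which closes the ring, and no pair of bonded atoms comes apart. C7-C8, C2-C4 and C1-C5 each drop to a single bond. C8-C2 and C4-C1 each rise to a double bond. In the product C5 bears hydrogen, the methyl group, C1 and C7, and it is a stereocentre drawn in one configuration. A reaction energy is the difference between the reactant and the product, each at its lowest located minimum; the geometries come from B3LYP-D3(BJ)/def2-SVP and stay the same at both levels; all energies are electronic energies in the gas phase. This step's reaction energy is -24.4 kcal/mol at M06-2X/def2-TZVP and -26.7 kcal/mol at ωB97M-V/def2-TZVP: a shift of -2.3 kcal/mol. Within the class, over 127 counted steps, the shift has its median at -2.3 kcal/mol; -3.1 kcal/mol to -1.8 kcal/mol holds eight of ten; this step, one of those counted, lies inside that span. As to a further step of the class, the estimate of the reaction energy at ωB97M-V/def2-TZVP is the value at M06-2X/def2-TZVP less 2.3 kcal/mol, with a margin of 0.8 kcal/mol, that span's farthest reach from its median; the margin is on the shift between the two levels alone, not on how accurate either level is. On this step -24.4 kcal/mol less 2.3 kcal/mol gives -26.7 kcal/mol, which is the value computed at ωB97M-V/def2-TZVP to the tenth.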